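A: The reaction is `[H]/N=[C:8](/[CH3:9])[C:1](C)(C)[N:6]=O>>C[C:1](C)=[C:8]=N.O=[N:6][CH3:9]`. C9-N6 forms, and C9-C8 and C1-N6 break. C1-C8 rises to a double bond.

B: So C9, the methyl carbon, leaves C8 for N6, and N6 leaves C1. What stays in place?

A: The nitrogen with its hydrogen stays on C8, and C1 keeps its two methyl groups. At the saddle point the reacting atoms C1, C8, C9 and N6 form a ring of four atoms.

B: Where was that saddle point found?

A: The saddle point and the minima on both sides were optimised at B3LYP-D3(BJ)/def2-SVP, in gas phase. Every other level here is a single point on those geometries.

B: Then two questions are open. How high is this barrier, and how far does the number differ from level to level?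

A: The level is B3LYP-D3(BJ)/def2-SVP in the gas phase and the energies are given in electronic energy, unless something else is named; a barrier is counted from the minimum at the reactant end of the path.

B: Take the shifts before the barriers. What does the dispersion term do to the barrier?

A: At B3LYP-D3(BJ)/def2-SVP, in electronic energy, the D3(BJ) dispersion term moves the barrier, counted from the minimum at the reactant end of the path, by 0.5 kcal/mol, which counts as about the same.

B: And the step to M06-2X/def2-TZVP, on the same geometries?

A: In electronic energy in the gas phase, the change from B3LYP-D3(BJ)/def2-SVP to M06-2X/def2-TZVP//B3LYP-D3(BJ)/def2-SVP raises the barrier, counted from the minimum at the reactant end of the path, by 9.0 kcal/mol.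

B: Now the barriers themselves, in that order of levels. How high is each?

A: The barrier in electronic energy above the minimum at the reactant end of the path in the gas phase, always with the saddle point and the minima on both sides as optimised at B3LYP-D3(BJ)/def2-SVP, comes to 72.5 kcal/mol at B3LYP-D3(BJ)/def2-SVP, 72.0 kcal/mol at B3LYP/def2-SVP and 81.5 kcal/mol at M06-2X/def2-TZVP.

B: Now the reaction energies. What lies between the minima at the two ends of the path, level by level?

A: The calculation has a reaction energy of 26.5 kcal/mol in electronic energy between the minima at the two ends of the path at B3LYP-D3(BJ)/def2-SVP in the gas phase.

B: The next single point?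

A: Next comes a reaction energy of 23.9 kcal/mol in electronic energy between the minima at the two ends of the path at B3LYP/def2-SVP//B3LYP-D3(BJ)/def2-SVP in the gas phase.

B: And the last one?

A: That one carries a reaction energy of 28.0 kcal/mol in electronic energy between the minima at the two ends of the path at M06-2X/def2-TZVP//B3LYP-D3(BJ)/def2-SVP in the gas phase.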